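Bonds to make and break in `Cl/[CH:8]=[CH:5]/[CH:1]=[CH:4]\[CH:10]=[C:11](\c1ccccc1)[CH3:7]>>Cl[CH2:8]/[CH:5]=[CH:1]\[CH:4]=[CH:10]/[C:11](c1ccccc1)=[CH2:7]`: H7-C8 forms and H7-C7 breaks. I read the chain. C7 is the methyl carbon on C11, and C11 also carries the phenyl ring. C8 stands at the other end of the chain and carries the chlorine. Counting from C7 along C11, C10, C4, C1 and C5, I reach C8 as the seventh carbon. H7 has to pass from one end of that chain to the other.

The double bonds have to shift as well. C7-C11 rises to a double bond, C10-C4 rises to a double bond, and C1-C5 rises to a double bond. C11-C10 drops to a single bond, C4-C1 drops to a single bond, and C5-C8 drops to a single bond. The chlorine stays on C8 and the phenyl ring stays on C11.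

The step drawn here, read from left to right, is a [1,7]-sigmatropic hydrogen shift.

Three things are open. How high is the barrier? What is the reaction energy? How far do these numbers differ from level to level on the same structures?

I start where the structures come from: the saddle point and the minima on both sides were optimised at B3LYP-D3(BJ)/def2-SVP in the gas phase. The level is B3LYP-D3(BJ)/def2-SVP in the gas phase and the energies are given in electronic energy, unless something else is named; a barrier is counted from the reactant at its lowest located minimum. For this hydrogen shift, the calculation gives a barrier in electronic energy above the reactant at its lowest located minimum at B3LYP-D3(BJ)/def2-SVP in the gas phase that comes to 24.3 kcal/mol. For the step as a whole I have a reaction energy in electronic energy between the separate, relaxed molecules of the two sides at B3LYP-D3(BJ)/def2-SVP in the gas phase that comes to 7.0 kcal/mol.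

Those two numbers are my reference. Every other level is a single point on these geometries, and I go through them one by one.

I begin with the first. Here the hydrogen shift comes with a barrier in electronic energy above the reactant at its lowest located minimum at B3LYP/6-31G(d)//B3LYP-D3(BJ)/def2-SVP in the gas phase that comes to 27.9 kcal/mol. The step as a whole carries a reaction energy in electronic energy between the separate, relaxed molecules of the two sides at B3LYP/6-31G(d)//B3LYP-D3(BJ)/def2-SVP in the gas phase that comes to 10.2 kcal/mol. I set this beside my reference: in electronic energy in the gas phase, the change from B3LYP-D3(BJ)/def2-SVP to B3LYP/6-31G(d)//B3LYP-D3(BJ)/def2-SVP raises the barrier, counted from the reactant at its lowest located minimum, by 3.6 kcal/mol.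

Next on my list is the second. For H7 on its way from C7 to C8 I now have a barrier in electronic energy above the reactant at its lowest located minimum at B3LYP-D3(BJ)/6-31G(d)//B3LYP-D3(BJ)/def2-SVP in the gas phase that comes to 24.7 kcal/mol. The two sides of the step stand at a reaction energy in electronic energy between the separate, relaxed molecules of the two sides at B3LYP-D3(BJ)/6-31G(d)//B3LYP-D3(BJ)/def2-SVP in the gas phase that comes to 6.2 kcal/mol. Again I set this beside my reference: in electronic energy in the gas phase, the change from B3LYP-D3(BJ)/def2-SVP to B3LYP-D3(BJ)/6-31G(d)//B3LYP-D3(BJ)/def2-SVP moves the barrier, counted from the reactant at its lowest located minimum, by 0.4 kcal/mol, which counts as about the same.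

Last comes the third. The hydrogen shift now comes with a barrier in electronic energy above the reactant at its lowest located minimum at ωB97X-D/6-311+G(d,p)//B3LYP-D3(BJ)/def2-SVP in the gas phase that comes to 26.1 kcal/mol. For the whole step I write down a reaction energy in electronic energy between the separate, relaxed molecules of the two sides at ωB97X-D/6-311+G(d,p)//B3LYP-D3(BJ)/def2-SVP in the gas phase that comes to 4.2 kcal/mol. One more look at my reference: in electronic energy in the gas phase, the change from B3LYP-D3(BJ)/def2-SVP to ωB97X-D/6-311+G(d,p)//B3LYP-D3(BJ)/def2-SVP raises the barrier, counted from the reactant at its lowest located minimum, by 1.8 kcal/mol.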